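As drawn, the step reads `c1(-c2cnco2)cc2c(c(-c3ccccc3)[nH]c2cc1OC)[CH:9]=[O:7].[C@@H]1([N:4]([C:11]2CCOC[CH:10]=2)CCC1)[C:3]([OH:2])=O>>c1c(-c2cnco2)c(OC)cc2c1c([C@@H:9]([C@@H:10]1/[C:11](=[N+:4]3/CCC[C@H]3[C:3]([O-:2])=O)CCOC1)[OH:7])c([nH]2)-c1ccccc1`. On the left, C9 is the carbon of an aldehyde group, doubly bonded to O7 and attached to a carbon of the five-membered nitrogen ring, next to the carbon that carries the phenyl group. In the pyranone proline enamine, C10 is doubly bonded to C11 within the six-membered oxygen ring, and C11 carries N4, the nitrogen of a five-membered ring. The ring carbon next to N4 bears the carboxylic acid group, with C3 as its carbon and O2 as its hydroxyl oxygen, which carries H2. Comparing the two sides, C9-C10 forms, O7-H2 forms and H2-O2 breaks. C11-C10 falls to a single bond, N4-C11 becomes a double bond and C9-O7 becomes a single bond. In the product, N4 carries a positive charge and O2 a negative one. What happens here is an addition of a proline enamine to an aldehyde. How high is the barrier of this step, and which of its possible numbers is meant?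

Throughout, energies are gas-phase electronic energy, measured from the isolated molecules, save where noted. The source of energies and geometries is OrbMol v2 (a neural network potential). Taken in electronic energy, the step has a 6.3 kcal/mol barrier in electronic energy above the separate molecules. What happens to this number when vibrations enter? Free energy is the next kind available here. In the treatment of low modes after Grimme, the entropy of each vibration lies between that of a harmonic oscillator and that of a free rotor, closer to the rotor the softer the vibration, while zero-point energy and enthalpy stay harmonic. The barrier counted from the isolated molecules goes up by 15.3 kcal/mol when free energy (low modes after Grimme, 298 K, 1 atm) takes the place of electronic energy. For the same saddle point, free energy gives a 21.6 kcal/mol barrier in free energy above the separate molecules. The barrier rests on a single initial conformer.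

Where does the count begin? Two molecules offer two zeros, and the second one gives the step a 23.5 kcal/mol barrier in electronic energy above the complex of both partners. From the partners' complex the electronic barrier is 17.2 kcal/mol higher than from the separated molecules. Free energy on that second zero gives a 23.0 kcal/mol barrier in free energy above the two partners' complex.

The step shows a reaction energy that comes to 8.7 kcal/mol in electronic energy between the two end minima (a count that starts at the reactant complex). The potential was trained to match ωB97M-V in def2-TZVPD. To match DFT on like steps, the energy of the saddle point was lowered by three tenths of a kcal/mol. Zero-point energy is not part of the electronic energies, while a hydrogen moves in this step.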